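`[CH2:6]=[S+:5][O-:1].CC/[CH:3]=[CH:9]/C=O`

Trust the labels and nothing else, and start with the ring of five atoms in which the bonds change: C3, C6, S5, O1 and C9. As drawn, the reaction reads `[CH2:6]=[S+:5][O-:1].CC/[CH:3]=[CH:9]/C=O>>CC[C@H:3]1[CH2:6][S:5][O:1][C@@H:9]1C=O`. As drawn, from left to right, this step is a 1,3-dipolar cycloaddition of a sulfine (a thiocarbonyl oxide) to an alkene.

Check the left side atom by atom. C6 is a methylene end, doubly bonded to S5. S5 bears the positive charge and is singly bonded to O1, which bears the negative charge. In the other molecule C3 and C9 are doubly bonded; C3 carries an ethyl group and C9 carries the formyl group.

Now check the right side. C6 is bonded to C3, O1 is bonded to C9, and S5 still stands between C6 and O1, so a ring closes. Going round it, the atoms run C3, C6, S5, O1, C9 and back to C3. The ethyl group stays on C3 and the formyl group stays on C9. Two bonds form, C6-C3 and O1-C9. C6-S5 drops to a single bond, and C3-C9 drops to a single bond.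

That much the drawing gives, and it stops there. Every claim beyond it needs a number behind it, and every number needs a convention. The level is B3LYP-D3(BJ)/def2-SVP in the gas phase and the energies are given in electronic energy, unless something else is named; a barrier is counted from the complex of the two partners. Charges are IAO charges and bond orders are Wiberg bond orders in the IAO basis.

What do the two forming bonds, C6-C3 and O1-C9, look like at a point on the climb? 26% into the stretch of the path in which the bonds change, the electronic energy at B3LYP-D3(BJ)/def2-SVP in the gas phase stands at 12.2 kcal/mol above the complex of the two partners; C6-C3 is 2.25 Å long (bond order 0.26), O1-C9 is 2.50 Å long (0.13).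

Where does the transition state lie? The transition state lies at 39% of the stretch of the path in which the bonds change. Early or late, then? Judged by how far the bond changes have come, the transition state is early.

How high is that saddle point? The calculation assigns it a barrier of 14.0 kcal/mol in electronic energy above the complex of the two partners at B3LYP-D3(BJ)/def2-SVP in the gas phase. Beside that figure stands a barrier of 22.6 kcal/mol in electronic energy above the complex of the two partners at ωB97M-V/def2-TZVP//B3LYP-D3(BJ)/def2-SVP in the gas phase.

Do C6-C3 and O1-C9 change together or one after the other? Along the path C6-C3 changes before O1-C9. The path runs in one stage. By how much do the two bonds differ? C6-C3 reaches half of its change at 39% of the stretch of the path in which the bonds change, and O1-C9 reaches half of its change at 64% of that stretch.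

And past the saddle point, what has become of O1-C9? 77% into the stretch of the path in which the bonds change, the electronic energy at B3LYP-D3(BJ)/def2-SVP in the gas phase stands at 1.6 kcal/mol below the complex of the two partners; C6-C3 is 1.59 Å long (bond order 0.93), O1-C9 is 1.99 Å long (0.64). The point at 77% of that stretch is not the path's end: its energy stands 31.6 kcal/mol above the minimum at the product end of the path. The step carries a reaction energy of -33.2 kcal/mol in electronic energy between the minima at the two ends of the path at B3LYP-D3(BJ)/def2-SVP in the gas phase. Oxidised sulfur needs a larger basis than def2-SVP. On the same geometries the more reliable ωB97M-V/def2-TZVP gives this step a reaction energy of -28.3 kcal/mol.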